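`c1ccc([N-:8][N+:4]#[CH:1])cc1.N#CC[N:2]=[CH2:3]`

A phenyl ring sits on N8 and a cyanomethyl group sits on N2, with the cyano group one carbon away from N2; apart from hydrogen, C1 and C3 carry no substituent. In the drawing, N8 bears the formal negative charge and its neighbour N4 the formal positive charge, and N4 is triply bonded to C1. The reaction as drawn is `c1ccc([N-:8][N+:4]#[CH:1])cc1.N#CC[N:2]=[CH2:3]>>N#CC[N:2]1[CH:1]=[N:4][N:8](c2ccccc2)[CH2:3]1`. C1-N2 forms and N8-C3 forms, which closes a five-membered ring of N2, C1, N4, N8 and C3. N2-C3 drops to a single bond, and C1-N4 is drawn triple on the left and double on the right. The step drawn here, read from left to right, is a 1,3-dipolar cycloaddition of a nitrile imine to an imine.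

The saddle point and the minima on both sides were optimised at B3LYP-D3(BJ)/def2-SVP, and at the saddle point the reacting atoms form a ring of five atoms. Every other level here is a single point on those geometries. Two things are open for me as a synthetic chemist: how high is this saddle point, and how far does the number differ from level to level? Barriers are counted from the separated molecules; unless something else is named they are given in electronic energy, in the gas phase, at B3LYP-D3(BJ)/def2-SVP. For the two reactants the calculation gives a 1.2 kcal/mol barrier in electronic energy above the separated molecules at B3LYP-D3(BJ)/def2-SVP in the gas phase. The partners can also sit together as a complex, and from that start the step costs a 9.0 kcal/mol barrier in electronic energy above the complex of the two partners at B3LYP-D3(BJ)/def2-SVP in the gas phase. Counted from the complex of the two partners the barrier in electronic energy at B3LYP-D3(BJ)/def2-SVP in the gas phase is 7.8 kcal/mol higher than counted from the separated molecules. One caution: in a basis of this size each partner borrows the other's basis functions once the two are close, which lowers the complex and the transition state by a few kcal/mol against the separated molecules (basis-set superposition). The step from reactants to ring comes with a -60.4 kcal/mol reaction energy in electronic energy between the separate, relaxed molecules of the two sides at B3LYP-D3(BJ)/def2-SVP in the gas phase.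

Now the other single points on those geometries, taken one by one. What barrier comes out at the first? The single point arrives at a 1.1 kcal/mol barrier in electronic energy above the separated molecules at PBE0-D3(BJ)/def2-SVP//B3LYP-D3(BJ)/def2-SVP in the gas phase. From the complex, the step costs an 8.4 kcal/mol barrier in electronic energy above the complex of the two partners at PBE0-D3(BJ)/def2-SVP//B3LYP-D3(BJ)/def2-SVP in the gas phase. In electronic energy in the gas phase, the change from B3LYP-D3(BJ)/def2-SVP to PBE0-D3(BJ)/def2-SVP//B3LYP-D3(BJ)/def2-SVP moves the barrier, counted from the separated molecules, by 0.1 kcal/mol, which counts as about the same. The ring closure here carries a -70.0 kcal/mol reaction energy in electronic energy between the separate, relaxed molecules of the two sides at PBE0-D3(BJ)/def2-SVP//B3LYP-D3(BJ)/def2-SVP in the gas phase.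

Now the last single point on those geometries. How high is the barrier there, and what reaction energy goes with it? Here the step carries a 4.1 kcal/mol barrier in electronic energy above the separated molecules at B3LYP-D3(BJ)/def2-TZVP//B3LYP-D3(BJ)/def2-SVP in the gas phase. In electronic energy in the gas phase, the change from B3LYP-D3(BJ)/def2-SVP to B3LYP-D3(BJ)/def2-TZVP//B3LYP-D3(BJ)/def2-SVP raises the barrier, counted from the separated molecules, by 2.9 kcal/mol. The ring closure comes with a -52.3 kcal/mol reaction energy in electronic energy between the separate, relaxed molecules of the two sides at B3LYP-D3(BJ)/def2-TZVP//B3LYP-D3(BJ)/def2-SVP in the gas phase.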